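Three atoms carry this step in `[C-:8]#[N+:2][CH2:3]CC(=O)N(C)C`: the methylene carbon C3, the nitrogen N2 bonded to it, and the terminal carbon C8. N2 and C8 are joined by a triple bond, with a formal positive charge on N2 and a formal negative charge on C8. On its other side, C3 is bonded to a second methylene group, and that group is bonded to the carbonyl carbon of the dimethylamide group. None of the reacting atoms belongs to the dimethylamide group.

In `CN(C)C(=O)C[CH2:3][C:8]#[N:2]`, C3 is bonded to C8, the triple bond between C8 and N2 is still drawn, and the formal charges are gone. One bond forms, C3-C8, and one breaks, C3-N2. As drawn, from left to right, this step is a rearrangement of an isocyanide to a nitrile.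

Two questions are open. How high is the barrier between these two structures? And how far does that figure depend on the level at which the energy is evaluated, when the structures themselves stay as they are? A single saddle point can be quoted with several barriers, all correct, and each is meaningful only with its convention attached.

The convention comes first: unless something else is named, an energy here is an electronic energy at ωB97M-V/def2-TZVP on geometries from B3LYP-D3(BJ)/def2-SVP in the gas phase, and a barrier is counted from the reactant at its lowest located minimum. On that footing, the calculation finds a barrier in electronic energy above the reactant at its lowest located minimum at ωB97M-V/def2-TZVP//B3LYP-D3(BJ)/def2-SVP in the gas phase that comes to 37.9 kcal/mol.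

The second question concerns the same three structures evaluated at several levels. Keeping the structures of the saddle point and of the minima on both sides as B3LYP-D3(BJ)/def2-SVP gave them, the barrier in electronic energy above the reactant at its lowest located minimum in the gas phase is 43.7 kcal/mol at B3LYP-D3(BJ)/def2-SVP, 40.5 kcal/mol at B3LYP/6-31G(d), 40.4 kcal/mol at B3LYP-D3(BJ)/6-31G(d), 40.1 kcal/mol at M06-2X/6-31G(d) and 37.9 kcal/mol at ωB97M-V/def2-TZVP.

Each of these figures can also be set against the level that supplied the geometries. For the first such pair, in electronic energy in the gas phase, the change from B3LYP-D3(BJ)/def2-SVP to B3LYP/6-31G(d)//B3LYP-D3(BJ)/def2-SVP lowers the barrier, counted from the reactant at its lowest located minimum, by 3.2 kcal/mol. For the pair that differs in its basis set alone, in electronic energy in the gas phase, the change from B3LYP-D3(BJ)/def2-SVP to B3LYP-D3(BJ)/6-31G(d)//B3LYP-D3(BJ)/def2-SVP lowers the barrier, counted from the reactant at its lowest located minimum, by 3.3 kcal/mol. A different functional enters in the remaining comparison, where in electronic energy in the gas phase, the change from B3LYP-D3(BJ)/def2-SVP to M06-2X/6-31G(d)//B3LYP-D3(BJ)/def2-SVP lowers the barrier, counted from the reactant at its lowest located minimum, by 3.5 kcal/mol.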